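Groups first, in `C[BH-:6](C)[N+:2](c1ccoc1)=[C:3](C)C>>C[B:6](C)[N:2](c1ccoc1)[CH:3](C)C`: B6 carries two methyl groups and H6, and it bears the formal negative charge. N2 bears the formal positive charge; it is bonded to B6, to a furan ring through a ring carbon one atom removed from the ring oxygen, and by a double bond to C3. C3 carries two methyl groups. The step drawn here, read from left to right, is a hydride shift from boron to carbon in the Lewis adduct of a borane and an imine. The step starts from the Lewis adduct of the borane and the imine, and the B-N bond stays; the saddle point and the path are computed here for that adduct alone, in the gas phase. The reactant is a single molecule with its two formal charges on neighbouring atoms, B6 and N2. B6 and C3 are both bonded to N2, one atom apart along the chain that H6 has to cross. B6-H6 breaks and H6-C3 forms. The N2-C3 double bond drops to a single bond. The product is neutral at every atom. B6 is left with three bonds, to its two methyl groups and to N2. C3 now bears the former H6 and is the central carbon of an isopropyl group on N2. Geometries from B3LYP-D3(BJ)/def2-SVP; on them electronic energies in the gas phase, barriers from the reactant at its lowest located minimum. 24.2 kcal/mol at B3LYP-D3(BJ)/def2-SVP, 24.9 kcal/mol at B3LYP-D3(BJ)/def2-TZVP: this step's barrier moves by +0.7 kcal/mol between the two. The class's own record, 108 steps computed alike: a median move of +0.3 kcal/mol, eight of ten from -0.4 kcal/mol to +0.7 kcal/mol: this step lies at the upper edge of that span. At +0.3 kcal/mol the class's median move adds little, so the allowance matters most; on a next step computed alike the B3LYP-D3(BJ)/def2-SVP barrier and the class's median together estimate the barrier that B3LYP-D3(BJ)/def2-TZVP would give, allowance 0.7 kcal/mol: no fewer than eight of ten counted steps lay within the allowance. This step's own barriers, 24.2 kcal/mol at B3LYP-D3(BJ)/def2-SVP and 24.9 kcal/mol at B3LYP-D3(BJ)/def2-TZVP, differ by 0.7 kcal/mol; the sum with the median, 24.5 kcal/mol, is 0.4 kcal/mol off, within the allowance. This step belongs to the 108 steps counted.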